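`Clc1ccccc1[C:8]1=[CH:4][CH2:1]O[CH2:9]1`

A: A chlorophenyl group sits on C8, and the ring oxygen stands next to both C1 and C9, each of which carries the hydrogen to be lost, H1 on C1 and H9 on C9: `Clc1ccccc1[C:8]1=[CH:4][CH2:1]O[CH2:9]1>>Clc1ccccc1-[c:8]1[cH:4][cH:1]o[cH:9]1.[H][H]`.

B: And C4?

A: C4 carries one hydrogen and lies between C1 and C8, with a double bond to C8 on the left side of the arrow.

B: Which bonds change, then?

A: H1-C1 and C9-H9 break, and H1-H9 forms. C1-C4 rises to a double bond, C8-C9 rises to a double bond, and C4-C8 drops to a single bond.

A: As drawn, from left to right, this step is a loss of dihydrogen from a five-membered ring (a 1,4-elimination across the ring).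

B: Where do the geometries come from?

A: The saddle point and the minima on both sides were optimised at B3LYP-D3(BJ)/def2-SVP in the gas phase. Every other level is a single point on those geometries.

B: Then two questions stay open. What does each change of level do to the barrier, and how high is the barrier at each level?

A: Shifts first, then the barriers. Unless something else is named, an energy here is an electronic energy at B3LYP-D3(BJ)/def2-SVP in the gas phase, and a barrier is counted from the reactant at its lowest located minimum.

B: What does the dispersion term do?

A: At B3LYP-D3(BJ)/def2-SVP, in electronic energy, the D3(BJ) dispersion term lowers the barrier, counted from the reactant at its lowest located minimum, by 1.3 kcal/mol.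

B: Staying on the same basis set, what about PBE0-D3(BJ)/def2-SVP?

A: In electronic energy in the gas phase, the change from B3LYP-D3(BJ)/def2-SVP to PBE0-D3(BJ)/def2-SVP//B3LYP-D3(BJ)/def2-SVP moves the barrier, counted from the reactant at its lowest located minimum, by 0.9 kcal/mol, which counts as about the same.

B: And ωB97X-D/def2-SVP?

A: In electronic energy in the gas phase, the change from B3LYP-D3(BJ)/def2-SVP to ωB97X-D/def2-SVP//B3LYP-D3(BJ)/def2-SVP raises the barrier, counted from the reactant at its lowest located minimum, by 3.0 kcal/mol.

B: Now another basis set as well: M06-2X/6-311+G(d,p)?

A: In electronic energy in the gas phase, the change from B3LYP-D3(BJ)/def2-SVP to M06-2X/6-311+G(d,p)//B3LYP-D3(BJ)/def2-SVP raises the barrier, counted from the reactant at its lowest located minimum, by 4.2 kcal/mol.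

B: And ωB97M-V/def2-TZVP?

A: In electronic energy in the gas phase, the change from B3LYP-D3(BJ)/def2-SVP to ωB97M-V/def2-TZVP//B3LYP-D3(BJ)/def2-SVP raises the barrier, counted from the reactant at its lowest located minimum, by 2.6 kcal/mol.

B: Now the barriers themselves, in the same order, starting from the level of the geometries.

A: This saddle point carries a 50.4 kcal/mol barrier in electronic energy above the reactant at its lowest located minimum at B3LYP-D3(BJ)/def2-SVP in the gas phase. Next comes a 51.8 kcal/mol barrier in electronic energy above the reactant at its lowest located minimum at B3LYP/def2-SVP//B3LYP-D3(BJ)/def2-SVP in the gas phase. Then stands a 49.5 kcal/mol barrier in electronic energy above the reactant at its lowest located minimum at PBE0-D3(BJ)/def2-SVP//B3LYP-D3(BJ)/def2-SVP in the gas phase. Next in line is a 53.4 kcal/mol barrier in electronic energy above the reactant at its lowest located minimum at ωB97X-D/def2-SVP//B3LYP-D3(BJ)/def2-SVP in the gas phase. The same saddle point then has a 54.7 kcal/mol barrier in electronic energy above the reactant at its lowest located minimum at M06-2X/6-311+G(d,p)//B3LYP-D3(BJ)/def2-SVP in the gas phase. The series closes with a 53.1 kcal/mol barrier in electronic energy above the reactant at its lowest located minimum at ωB97M-V/def2-TZVP//B3LYP-D3(BJ)/def2-SVP in the gas phase.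

B: And the two sides of the reaction, taken level by level in that order?

A: The step has a reaction energy in electronic energy between the separate, relaxed molecules of the two sides at B3LYP-D3(BJ)/def2-SVP in the gas phase that comes to 12.8 kcal/mol. Next comes a reaction energy in electronic energy between the separate, relaxed molecules of the two sides at B3LYP/def2-SVP//B3LYP-D3(BJ)/def2-SVP in the gas phase that comes to 11.2 kcal/mol, and then a reaction energy in electronic energy between the separate, relaxed molecules of the two sides at PBE0-D3(BJ)/def2-SVP//B3LYP-D3(BJ)/def2-SVP in the gas phase that comes to 16.0 kcal/mol. The remaining three are a reaction energy in electronic energy between the separate, relaxed molecules of the two sides at ωB97X-D/def2-SVP//B3LYP-D3(BJ)/def2-SVP in the gas phase that comes to 15.1 kcal/mol, a reaction energy in electronic energy between the separate, relaxed molecules of the two sides at M06-2X/6-311+G(d,p)//B3LYP-D3(BJ)/def2-SVP in the gas phase that comes to 13.9 kcal/mol and a reaction energy in electronic energy between the separate, relaxed molecules of the two sides at ωB97M-V/def2-TZVP//B3LYP-D3(BJ)/def2-SVP in the gas phase that comes to 13.8 kcal/mol.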